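`COc1cccc([Se:5]C)c1.FC(F)(F)[C:3](=[O:9])[O:1][OH:7]`

Study notes, one step. Se5-O7 has to form, O7-O1 has to break, O7-H7 has to break and H7-O9 has to form. Written out, the reaction is `COc1cccc([Se:5]C)c1.FC(F)(F)[C:3](=[O:9])[O:1][OH:7]>>COc1cccc([Se@:5](C)=[O:7])c1.FC(F)(F)[C:3]([OH:9])=[O:1]`. As drawn, from left to right, this step is an oxidation of a selenide to the selenoxide by a peracid.

Reading the left side: Se5 carries a methyl group and a benzene ring, and that ring holds a methoxy group meta to Se5. In the peracid, O7 carries H7 and is joined to O1. O1 is joined to C3, and C3 also carries O9 through a double bond, plus the trifluoromethyl group. Reading the right side: O7 now sits on Se5, drawn with a double bond, the former H7 sits on O9, and O1 is the double-bonded oxygen of the acid. So O7 moves from O1 to selenium, and H7 moves from O7 to O9. O1-C3 rises to a double bond and C3-O9 drops to a single bond. Selenium starts with two carbon neighbours, the methyl carbon and a ring carbon, and keeps both. The ring, the methoxy group and the trifluoromethyl group hold nothing that changes as drawn.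

Conventions for everything that comes next: unless something else is named, barriers are counted from the complex of the two partners and given in electronic energy, in the gas phase, at B3LYP-D3(BJ)/def2-SVP. Also, charges are IAO charges and bond orders are Wiberg bond orders in the IAO basis.

Keep an eye on O7, which stands in three of the changing bonds. In the calculation, 1% of the way along the stretch of the path in which the bonds change, the electronic energy at B3LYP-D3(BJ)/def2-SVP in the gas phase lies 8.0 kcal/mol above the complex of the two partners; Se5-O7 measures 2.71 Å (bond order 0.12), H7-O9 measures 1.98 Å (0.05), O7-H7 measures 0.99 Å (0.78), O7-O1 measures 1.51 Å (0.85).

Now the saddle point. Where on the stretch does the transition state lie? The transition state lies at 13% of the stretch of the path in which the bonds change. As for its character, early or late is judged here by the bond orders: on average the four forming and breaking bonds have come 13% of their way at the transition state (early under 40%, late over 60%), which makes it early; the place on the way, in per cent of the stretch, is a second measure. How do Se5-O7 and O7-O1 each stand against O7-H7 at that point? At the transition state, Se5-O7 is further along than O7-H7, and O7-O1 is further along than O7-H7 at the transition state.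

How high is the climb to that transition state? The calculation gives an 8.8 kcal/mol barrier in electronic energy above the complex of the two partners at B3LYP-D3(BJ)/def2-SVP in the gas phase. Recomputed on the same geometry, that climb comes out as a 14.0 kcal/mol barrier in electronic energy above the complex of the two partners at ωB97M-V/def2-TZVP//B3LYP-D3(BJ)/def2-SVP in the gas phase.

Next, the bonds along the stretch: Se5-O7, O7-O1, O7-H7 and H7-O9. Do the bonds change together or one after the other? Along the path O7-H7 lags behind O7-O1, and along the path Se5-O7 changes before O7-H7. Along the path H7-O9 and O7-H7 change together. Along the path the bonds change in one stage. Where on the stretch does each bond reach the middle of its change? O7-O1 is half changed at 27% of the stretch of the path in which the bonds change, and Se5-O7 is half changed at 35% of that stretch. For the hydrogen, H7-O9 is half changed at 93% of that stretch, and O7-H7 is half changed at 95% of that stretch.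

The atom to look at now is H7, between O7 and O9. On the computed path, 99% of the way along the stretch of the path in which the bonds change, the electronic energy at B3LYP-D3(BJ)/def2-SVP in the gas phase lies 21.7 kcal/mol below the complex of the two partners; Se5-O7 measures 1.73 Å (bond order 1.05), H7-O9 measures 1.20 Å (0.51), O7-H7 measures 1.35 Å (0.34), O7-O1 measures 2.53 Å (0.01). The point at 99% of that stretch is not the path's end: its energy stands 19.1 kcal/mol above the minimum at the product end of the path. For the whole step the calculation arrives at a -40.8 kcal/mol reaction energy in electronic energy between the minima at the two ends of the path at B3LYP-D3(BJ)/def2-SVP in the gas phase.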